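I begin with the drawn structures: `C=C[C@@](C)(O)CC[C@H]([C@]1(C)CC[C@H](C(C)(C)O)O1)[OH:1].CC(C)[C:8](=O)[n+:2]1ccc(N2CCCC2)cc1.CC(C)C(=O)[O-:3]>>C=C[C@@](C)(O)CC[C@H]([C@]1(C)CC[C@H](C(C)(C)O)O1)[O:1][C:8](=O)C(C)C.CC(C)C(=O)[OH:3].c1c[n:2]ccc1N1CCCC1`. On the left stand three molecules. The substrate has three hydroxyl groups, and O1 with H1 belongs to the secondary one. Its ring has five atoms, one of them oxygen. The isobutyryl pyrrolidinopyridinium bears a positive charge on N2, and its carbonyl carbon C8 is bonded to N2. The isobutyrate bears a negative charge on O3. On the right I see an ester at O1, an acid with the former H1 on O3, and a neutral pyridine ring. O1-C8 forms and H1-O3 forms. C8-N2 breaks and O1-H1 breaks. I commit to that reading.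

As drawn, the step is an acyl transfer from an acyl pyridinium ion to an alcohol, with a carboxylate taking the proton.

Next I set down a blind forecast. The forecaster had the drawings, the changing bonds, the method and the questions, and no number. The forecaster pictured the reactants in the gas phase as a tightly bound ion pair. It reasoned that this attraction would lower the energy of the reactants. It thought the pyrrolidino group should temper the electrophilicity of C8. The forecaster argued that charge would be annihilated and that the leaving group would be excellent, which should keep the barrier in check. The forecaster expected the secondary alcohol beside a quaternary ring carbon and the branched isobutyryl group to raise the barrier somewhat.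

The forecaster judged that a bare alkoxide would cost too much. It concluded that proton removal should accompany attack. It reasoned that a carboxylate would be a weaker base than an alkoxide, but that the developing bond to the cationic acyl carbon should acidify the hydroxyl group strongly. The forecaster expected H1 to have moved well toward O3 in the transition state, with H1-O3 somewhat longer than a normal hydroxyl bond. The forecaster expected O1-C8 to be substantially formed but long. It reasoned that C8 would be pyramidalising and that C8-N2 would remain largely intact.

Now I turn to the calculation. A neural network potential named OrbMol v2 gave both energies and geometries. The potential was built to copy ωB97M-V with def2-TZVPD. Electronic energies were corrected by a small network trained on related steps at the potential's target DFT level. The zero is the minimum on the reactant side, with gas-phase electronic energy; in that minimum the molecules lie together as one complex.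

I need the height of the step. The calculation returns an 11.1 kcal/mol barrier. The blind forecast of 13.0 kcal/mol for the barrier was 1.9 kcal/mol too high. For the step as a whole I note a -7.6 kcal/mol reaction energy from the first minimum to the last, where the products stay together as one complex. The barrier counts from one arrangement and conformer of the partners, and a lower one is not ruled out.

Then I go bond by bond. GFN2-xTB gave the bond orders, of Wiberg's kind. I take the bond to the pyridine nitrogen. I find a C8-N2 distance of 1.47 Å at the reactant end and C8-N2 measuring 1.55 Å at the saddle point. Beside that length I write a bond order of 0.79 for C8-N2.

The hydroxyl bond is my next question. I find O1-H1 at 0.98 Å at the start of the path and O1-H1 measuring 1.20 Å at the saddle. Beside that length I write a bond order of 0.41 for O1-H1.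

Now the new bond to the acyl carbon. I record a bond order of 0.43 for O1-C8. The optimised structures have O1-C8 measuring 1.37 Å at the path's product end and O1-C8 measuring 1.82 Å in the transition structure. The guess of 1.75 Å for O1-C8 proved 0.07 Å too short.

One bond remains, the one from the proton to the carboxylate. I record a bond order of 0.41 for H1-O3. The optimised structures have H1-O3 measuring 0.98 Å at the product end of the path and H1-O3 measuring 1.23 Å at the saddle. The guess of 1.15 Å for H1-O3 proved 0.08 Å too short. Zero-point energy is not part of the electronic energies, and a hydrogen moves in this step. The drawing leaves out a hydrogen bond from a hydroxyl hydrogen that stays on its atom to O3, present at all three points. The path ends with the pyridine off the carbon, and a shallow adduct in between cannot be ruled out at the reference level.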